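`c1cc([C@@H:1]([O:5][CH:3]=[CH2:9])[CH:4]=[CH2:2])ccn1>>c1cc(/[CH:1]=[CH:4]/[CH2:2][CH2:9][CH:3]=[O:5])ccn1`

`CC(C)O[C@H:1]([O:5][CH:3]=[CH2:9])[CH:4]=[CH2:2]>>CC(C)O/[CH:1]=[CH:4]/[CH2:2][CH2:9][CH:3]=[O:5]`

As drawn, from left to right, either reaction is a Claisen-type [3,3]-sigmatropic rearrangement of an allyl vinyl or allyl aryl ether, sulfide or amine.

The same chain of six atoms runs through the 4-pyridyl member and the isopropoxy member: a vinyl group, C9-C3, sits on the oxygen O5, O5 sits on C1, and C1 carries one hydrogen and a second vinyl group, C4-C2. In both reactions the new carbon-carbon bond C9-C2 forms and O5-C1 breaks. C3-O5 rises to a double bond and C1-C4 rises to a double bond, while C9-C3 and C4-C2 each drop to a single bond.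

The one change is the group on C1. In the 4-pyridyl member it is a pyridine ring, joined through the ring carbon opposite the ring nitrogen. In the isopropoxy member it is an isopropyl group joined through its own oxygen, so C1 in that starting material bears two oxygens, O5 and this one. The group sits directly on C1, the carbon that gives up its bond to O5, and none of the group's own bonds is drawn as changing.

Each product is an open chain: the aldehyde carbon C3, the two methylene carbons C9 and C2, then a trans double bond between C4 and C1. The pyridine ring stays on C1 in the 4-pyridyl member's product, and the isopropoxy group stays on C1 in the isopropoxy member's product.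

The geometries come from B3LYP-D3(BJ)/def2-SVP for both levels; electronic energy and the gas phase apply to every barrier here; a barrier means, for both members, the height above the reactant at its lowest located minimum; no lower barrier is named where the two lie within 1.0 kcal/mol.

The 4-pyridyl member's barrier stands at 25.7 kcal/mol and the isopropoxy member's at 22.6 kcal/mol at B3LYP/def2-SVP; between the two lies a gap of 3.1 kcal/mol, the isopropoxy member being the lower.

The barriers at B3LYP-D3(BJ)/def2-SVP are 24.9 kcal/mol for the 4-pyridyl member and 21.0 kcal/mol for the isopropoxy member; the isopropoxy member's is the lower by 3.9 kcal/mol.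

Between B3LYP/def2-SVP and B3LYP-D3(BJ)/def2-SVP the two barriers move by -0.8 kcal/mol (the 4-pyridyl member) and -1.6 kcal/mol (the isopropoxy member); the gap between the two, counted as the isopropoxy member's barrier less the 4-pyridyl member's, changes from -3.1 kcal/mol to -3.9 kcal/mol, by 0.8 kcal/mol.

With 1,500 pairs of 1,538 reactions of this class counted, 3.3 kcal/mol is the median size of a barrier's move and 0.5 kcal/mol that of a gap's; eight of ten gaps move by 1.0 kcal/mol or less; 877 of the pairs have a gap that is called at B3LYP/def2-SVP: at B3LYP-D3(BJ)/def2-SVP the order is kept in 732 of these, turned round in none and too close to call in 145; this pair is one of those counted.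

When a further pair of the class is taken up, the gap at B3LYP/def2-SVP stands for the gap at B3LYP-D3(BJ)/def2-SVP, give or take 1.0 kcal/mol in eight cases of ten; a barrier by itself moves by 3.3 kcal/mol in the median, at least twice as far as a gap (0.5 kcal/mol); how true either level is lies outside these numbers.

Worked on this pair: a move of 0.8 kcal/mol, within the allowance of 1.0 kcal/mol; the order of the two holds, with the isopropoxy member the lower at B3LYP/def2-SVP as at B3LYP-D3(BJ)/def2-SVP.

How often such an estimate holds was counted on some computed cases of the class; for further cases it may hold less often.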